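Before any number is trusted, what do the structures themselves say? The reactant `O[c:5]1[n:7][cH:4][nH:8][cH:1]1` is a five-membered ring of three carbons and two nitrogens. C5 carries a hydroxyl group and is bonded to N7 and to C1. C4 bears a hydrogen and lies between N7 and N8. N8 carries a hydrogen of its own and is bonded to C1, which also bears one hydrogen. The product `[H]/[N:8]=[CH:1]/[C-:5](O)[N+:7]#[CH:4]` is an open chain, so the ring has been cut at one place. One bond breaks, N8-C4, and no new bond forms. In the drawing of the product C5 has a formal negative charge, N7 a formal positive charge, and C4 is the end of the chain, held by N7 alone. N8 keeps its hydrogen and stands at the other end of the chain as an imine nitrogen on C1.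

What has to be fixed before an energy means anything? The convention has to be stated: barriers are counted from the minimum at the reactant end of the path; unless something else is named they are given in electronic energy, in the gas phase, at B3LYP-D3(BJ)/def2-SVP. The saddle point and the minima on both sides of it were optimised at that level, and each of the other levels is a single point on those structures.

How high is the climb from the ring to the saddle point, and what does each of the three levels make of it? For the cleavage of the ring the answer is this: on the geometries optimised at B3LYP-D3(BJ)/def2-SVP, the saddle point's and those of the minima on both sides, the barrier in electronic energy above the minimum at the reactant end of the path in the gas phase comes to 69.3 kcal/mol at B3LYP-D3(BJ)/def2-SVP, 75.2 kcal/mol at M06-2X/def2-TZVP and 74.1 kcal/mol at ωB97M-V/def2-TZVP.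

What lies at the far end of the path, where the open chain is a minimum of its own? At the geometry's own level the calculation finds a reaction energy of 67.0 kcal/mol in electronic energy between the minima at the two ends of the path at B3LYP-D3(BJ)/def2-SVP in the gas phase. The second level in the same order yields a reaction energy of 72.0 kcal/mol in electronic energy between the minima at the two ends of the path at M06-2X/def2-TZVP//B3LYP-D3(BJ)/def2-SVP in the gas phase. For the third level the result is a reaction energy of 72.2 kcal/mol in electronic energy between the minima at the two ends of the path at ωB97M-V/def2-TZVP//B3LYP-D3(BJ)/def2-SVP in the gas phase.

How does each single-point barrier stand against the one at the geometry's own level? Taking the levels in the same order again, in electronic energy in the gas phase, the change from B3LYP-D3(BJ)/def2-SVP to M06-2X/def2-TZVP//B3LYP-D3(BJ)/def2-SVP raises the barrier, counted from the minimum at the reactant end of the path, by 5.9 kcal/mol. For the remaining level, in electronic energy in the gas phase, the change from B3LYP-D3(BJ)/def2-SVP to ωB97M-V/def2-TZVP//B3LYP-D3(BJ)/def2-SVP raises the barrier, counted from the minimum at the reactant end of the path, by 4.9 kcal/mol.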